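Two bonds have to be made in the reaction `COc1ccc([N:2]=[N+:3]=[N-:5])cc1.N#C[C:1](C#N)=[CH2:7]>>COc1ccc([N:2]2[N:3]=[N:5][C:1](C#N)(C#N)[CH2:7]2)cc1`, N2-C7 and N5-C1, and none is drawn as broken outright. C7-C1 and N2-N3 each drop to a single bond. The step drawn here, read from left to right, is a 1,3-dipolar cycloaddition of an azide to an alkene. In the azide `COc1ccc([N:2]=[N+:3]=[N-:5])cc1`, N2 is the nitrogen that carries the methoxy-substituted benzene ring, and N5 is the terminal nitrogen of the chain. In the alkene `[CH2:7]=[C:1](C#N)C#N`, C1 bears both cyano groups and C7 is the methylene end. The drawing therefore joins the terminal nitrogen to the carbon with the two cyano groups, and the nitrogen with the benzene ring to the methylene end. The product `COc1ccc([N:2]2[CH2:7][C:1](C#N)(C#N)[N:5]=[N:3]2)cc1` holds a five-membered ring of N2, N3, N5, C1 and C7.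

The saddle point and the minima on both sides were optimised at B3LYP-D3(BJ)/def2-SVP, and every other level taken up here is a single point on those structures. How high is the barrier at each of these levels? What reaction energy does each one give? How far does each barrier stand from the one at the level of the geometry?

What follows is electronic energy at B3LYP-D3(BJ)/def2-SVP in the gas phase, with each barrier counted from the separated molecules, wherever nothing else is named. For the step as drawn, the calculation finds a 9.4 kcal/mol barrier in electronic energy above the separated molecules at B3LYP-D3(BJ)/def2-SVP in the gas phase. The two sides of the equation are separated by a reaction energy of -16.9 kcal/mol in electronic energy between the separate, relaxed molecules of the two sides at B3LYP-D3(BJ)/def2-SVP in the gas phase.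

The structures now stay as they are. A calculation on them yields a 15.1 kcal/mol barrier in electronic energy above the separated molecules at B3LYP/6-31G(d)//B3LYP-D3(BJ)/def2-SVP in the gas phase. For the two sides it has a reaction energy of -11.7 kcal/mol in electronic energy between the separate, relaxed molecules of the two sides at B3LYP/6-31G(d)//B3LYP-D3(BJ)/def2-SVP in the gas phase. In electronic energy in the gas phase, the change from B3LYP-D3(BJ)/def2-SVP to B3LYP/6-31G(d)//B3LYP-D3(BJ)/def2-SVP raises the barrier, counted from the separated molecules, by 5.7 kcal/mol.

Another functional comes next, with a basis set of its own. The saddle point then lies at a 12.8 kcal/mol barrier in electronic energy above the separated molecules at M06-2X/6-311+G(d,p)//B3LYP-D3(BJ)/def2-SVP in the gas phase. The overall step carries a reaction energy of -20.5 kcal/mol in electronic energy between the separate, relaxed molecules of the two sides at M06-2X/6-311+G(d,p)//B3LYP-D3(BJ)/def2-SVP in the gas phase. In electronic energy in the gas phase, the change from B3LYP-D3(BJ)/def2-SVP to M06-2X/6-311+G(d,p)//B3LYP-D3(BJ)/def2-SVP raises the barrier, counted from the separated molecules, by 3.4 kcal/mol.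

Two levels remain, which share one functional and differ in the basis set. The one that keeps the basis set of the geometry's level places the saddle point at an 8.1 kcal/mol barrier in electronic energy above the separated molecules at PBE0-D3(BJ)/def2-SVP//B3LYP-D3(BJ)/def2-SVP in the gas phase. Its figure for the overall step is a reaction energy of -24.5 kcal/mol in electronic energy between the separate, relaxed molecules of the two sides at PBE0-D3(BJ)/def2-SVP//B3LYP-D3(BJ)/def2-SVP in the gas phase. In electronic energy in the gas phase, the change from B3LYP-D3(BJ)/def2-SVP to PBE0-D3(BJ)/def2-SVP//B3LYP-D3(BJ)/def2-SVP lowers the barrier, counted from the separated molecules, by 1.3 kcal/mol.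

The other of the two gives an 11.0 kcal/mol barrier in electronic energy above the separated molecules at PBE0-D3(BJ)/def2-TZVP//B3LYP-D3(BJ)/def2-SVP in the gas phase. The overall step now comes to a reaction energy of -20.5 kcal/mol in electronic energy between the separate, relaxed molecules of the two sides at PBE0-D3(BJ)/def2-TZVP//B3LYP-D3(BJ)/def2-SVP in the gas phase. In electronic energy in the gas phase, the change from B3LYP-D3(BJ)/def2-SVP to PBE0-D3(BJ)/def2-TZVP//B3LYP-D3(BJ)/def2-SVP raises the barrier, counted from the separated molecules, by 1.6 kcal/mol.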